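Student: I keep seeing several numbers quoted as the barrier of one step, so which of them is the barrier?

Tutor: Let us begin with the drawing, before any number: `O=[C:1]=[C:9](Cl)Cl.CCC[C:2]#[C:4]C>>CCC[C:2]1=[C:4](C)[C:1](=O)[C:9]1(Cl)Cl`. In the ketene, C1 carries the oxygen and is double-bonded to C9, and C9 bears two chlorine atoms. In the alkyne, C2 carries a propyl group and C4 carries a methyl group. Two bonds form, C9-C2 and C1-C4. C9-C1 drops to a single bond, and C4-C2 drops to a double bond. As drawn, from left to right, this step is a [2+2] cycloaddition of a ketene with an alkyne to a cyclobutenone.

Three questions are open now. How high is the saddle point of this step? How far does that height move from one kind of energy to the next? And from where is it counted?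

We need a convention for the energies: the level is ωB97M-V/def2-TZVP//B3LYP-D3(BJ)/def2-SVP in the gas phase, the energies are given in electronic energy and a barrier is counted from the separated molecules, unless something else is named. On that footing the step has a barrier of 9.9 kcal/mol at ωB97M-V/def2-TZVP//B3LYP-D3(BJ)/def2-SVP in the gas phase, in electronic energy, above the separated molecules.

Now we walk through the kinds of energy, one at a time. Zero-point energy is the vibrational energy that a molecule keeps even in its lowest vibrational state. With that term included, the step has a barrier of 10.5 kcal/mol at ωB97M-V/def2-TZVP//B3LYP-D3(BJ)/def2-SVP in the gas phase, in electronic energy with zero-point energy, above the separated molecules. The next kind is enthalpy, which brings a barrier of 10.0 kcal/mol at ωB97M-V/def2-TZVP//B3LYP-D3(BJ)/def2-SVP in the gas phase, in enthalpy, above the separated molecules. Free energy comes next, and there the step has a barrier of 24.6 kcal/mol at ωB97M-V/def2-TZVP//B3LYP-D3(BJ)/def2-SVP in the gas phase, in free energy (harmonic, 1 atm), above the separated molecules. The low modes get their own treatment in a barrier of 24.6 kcal/mol at ωB97M-V/def2-TZVP//B3LYP-D3(BJ)/def2-SVP in the gas phase, in free energy (low modes after Grimme, 1 atm), above the separated molecules. The standard state is the last thing to vary, and the calculation then gives a barrier of 22.7 kcal/mol at ωB97M-V/def2-TZVP//B3LYP-D3(BJ)/def2-SVP in the gas phase, in free energy (low modes after Grimme, 1 M), above the separated molecules.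

That leaves the starting point of the count. The same saddle point has a barrier of 15.0 kcal/mol at ωB97M-V/def2-TZVP//B3LYP-D3(BJ)/def2-SVP in the gas phase, in electronic energy, above the complex of the two partners. The free-energy count from that minimum gives a barrier of 16.1 kcal/mol at ωB97M-V/def2-TZVP//B3LYP-D3(BJ)/def2-SVP in the gas phase, in free energy (low modes after Grimme, 1 atm), above the complex of the two partners.

Finally, where does the step lead? The product is the ring on the right of the drawing.

The step shows a -53.7 kcal/mol reaction energy at B3LYP-D3(BJ)/def2-SVP in the gas phase, in electronic energy, between the minima at the two ends of the path.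

The step has a -53.6 kcal/mol reaction energy at ωB97M-V/def2-TZVP//B3LYP-D3(BJ)/def2-SVP in the gas phase, in electronic energy, between the minima at the two ends of the path.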